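The pentafluorophenyl member: `C[C@@H:7]1[C:6](=O)[CH:3]=[C:4]1c1c(F)c(F)c(F)c(F)c1F>>C/[CH:7]=[C:4](/c1c(F)c(F)c(F)c(F)c1F)[CH:3]=[C:6]=O`

The 1,3-dioxolan-2-yl member: `C[C@@H:7]1[C:6](=O)[CH:3]=[C:4]1C1OCCO1>>C/[CH:7]=[C:4](/C1OCCO1)[CH:3]=[C:6]=O`

The two reactions drawn here belong to one class: read from left to right, each is an electrocyclic ring opening of a cyclobutenone to a vinylketene.

The one change between the two structures is the group on C4. In the pentafluorophenyl member, that group is a six-membered carbon ring that carries five fluorine atoms and is joined to C4 through its sixth carbon. In the 1,3-dioxolan-2-yl member, it is a five-membered ring of three carbons and two oxygens, joined to C4 through the carbon that lies between the two oxygens.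

The rest of the drawing is common to both members. Each reactant has a four-membered ring of C3, C4, C6 and C7. C6 is the carbonyl carbon, C3 and C4 share the ring double bond, and C7 is a stereocentre bearing a methyl group and a hydrogen.

In both reactions, C6-C7 breaks and the ring opens. C3-C4 drops to a single bond, C4-C7 rises to a double bond, and C6-C3 rises to a double bond. The varied group stands on an atom that is not an end of the breaking bond: C4 is bonded to C7, one end of C6-C7.

Each product is an open chain. C7, with its methyl group, is doubly bonded to C4, and C3 links C4 to the ketene carbon C6, which retains its oxygen.

Two barriers that lie 1.0 kcal/mol or less apart count as too close to call; the barriers are given in electronic energy, all of them at B3LYP-D3(BJ)/def2-SVP; one set of geometries, from the gas phase, serves both media; a barrier means, for both members, the height above the reactant at its lowest located minimum.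

In the gas phase the barrier is 30.7 kcal/mol for the pentafluorophenyl member and 28.9 kcal/mol for the 1,3-dioxolan-2-yl member; the 1,3-dioxolan-2-yl member's is the lower by 1.8 kcal/mol.

The pentafluorophenyl member comes to a barrier of 32.5 kcal/mol in a conductor-like polarizable continuum model of acetonitrile, the 1,3-dioxolan-2-yl member to one of 30.7 kcal/mol; between the two lies a gap of 1.8 kcal/mol, the 1,3-dioxolan-2-yl member being the lower.

Going from the gas phase to the conductor-like model of acetonitrile, the barrier of the pentafluorophenyl member moves by +1.8 kcal/mol, that of the 1,3-dioxolan-2-yl member by +1.8 kcal/mol; the gap, the 1,3-dioxolan-2-yl member's barrier less the pentafluorophenyl member's, stays at -1.8 kcal/mol: unchanged to the tenth.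

Taking the counted pairs of the class together, 350 pairs of 307 reactions, the median size of a barrier's move is 1.4 kcal/mol, that of a gap's move 0.4 kcal/mol; 0.7 kcal/mol or less is the move of eight gaps in ten; counted over the 237 pairs whose gap is called in the gas phase: the same order in the conductor-like model of acetonitrile in 213, the other order in none, too close to call in 24; the count takes in this pair too.

If a further pair of this class is in question, the gap in the gas phase stands for the gap in the conductor-like model of acetonitrile, give or take 0.7 kcal/mol in eight cases of ten; a barrier by itself moves by 1.4 kcal/mol in the median, at least twice as far as a gap (0.4 kcal/mol); none of these numbers says how accurate the continuum model is.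

Here the gap moves by 0.0 kcal/mol, which is within the allowance of 0.7 kcal/mol; and the order stands: the lower barrier is the 1,3-dioxolan-2-yl member's in the gas phase and in the conductor-like model of acetonitrile.

How often such an estimate holds was counted on some computed cases of the class; for further cases it may hold less often.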